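Groups on the reacting atoms first, as drawn in `CC[c:1]1o[cH:9][cH:3][cH:7]1.C/[N:5]=[CH:6]/c1ccoc1>>CC[C@:1]12O[C@H:9]([CH:3]=[CH:7]1)[N:5](C)[C@H:6]2c1ccoc1`. The ring oxygen of the first furan links C1 to C9. C1 carries the ethyl group and C9 carries a hydrogen. On the imine, N5 carries a methyl group and C6 carries a hydrogen and a second furan ring. C1-C6 and C9-N5 are the two new bonds, and in the product the ring oxygen bridges C1 and C9. As drawn, C1-C7, C3-C9 and C6-N5 each drop to a single bond, and C7-C3 rises to a double bond. As drawn, from left to right, this step is a hetero-Diels-Alder reaction of a diene with a heterodienophile. At the transition state the reacting atoms form a ring of six atoms, in the exo arrangement.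

What would the structures alone say about the energy? The forecaster reasoned that the furan would give up the stabilisation of its ring. It judged the unactivated imine a poor dienophile. Both should weigh on the barrier. The forecaster argued that the two new sigma bonds would pay for the lost stabilisation and conjugation and not much more. The reaction should come out downhill on that account.

Now the energies. For all that comes next, here the level is ωB97M-V/def2-TZVP//B3LYP-D3(BJ)/def2-SVP in the gas phase, energies are told in electronic energy and a barrier is measured from the separated molecules, save where something else is named. The calculation finds a barrier of 29.3 kcal/mol above the separated molecules, in electronic energy at ωB97M-V/def2-TZVP//B3LYP-D3(BJ)/def2-SVP in the gas phase. The blind forecast of 26.0 kcal/mol for the barrier in electronic energy above the separated molecules at ωB97M-V/def2-TZVP//B3LYP-D3(BJ)/def2-SVP in the gas phase was 3.3 kcal/mol too low.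

That is the bare electronic energy, so next I go through the other kinds, one at a time. Zero-point energy brings a barrier of 30.5 kcal/mol above the separated molecules, in electronic energy with zero-point energy at ωB97M-V/def2-TZVP//B3LYP-D3(BJ)/def2-SVP in the gas phase. Enthalpy gives a barrier of 29.8 kcal/mol above the separated molecules, in enthalpy at ωB97M-V/def2-TZVP//B3LYP-D3(BJ)/def2-SVP in the gas phase. Moving to free energy, next is a barrier of 44.3 kcal/mol above the separated molecules, in free energy (harmonic, 1 atm) at ωB97M-V/def2-TZVP//B3LYP-D3(BJ)/def2-SVP in the gas phase. The treatment of the low modes gives a barrier of 45.0 kcal/mol above the separated molecules, in free energy (low modes after Grimme, 1 atm) at ωB97M-V/def2-TZVP//B3LYP-D3(BJ)/def2-SVP in the gas phase.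

The standard state says at which pressure or concentration each dissolved species is taken to be when its free energy is counted. Changing that reference in the harmonic treatment gives a barrier of 42.5 kcal/mol above the separated molecules, in free energy (harmonic, 1 M) at ωB97M-V/def2-TZVP//B3LYP-D3(BJ)/def2-SVP in the gas phase. The same change with the low modes gives a barrier of 43.1 kcal/mol above the separated molecules, in free energy (low modes after Grimme, 1 M) at ωB97M-V/def2-TZVP//B3LYP-D3(BJ)/def2-SVP in the gas phase.

So far every count has started from the separated molecules. The two partners can also start from the complex they form, so that start needs its own entry in these notes. The electronic energy from there comes to a barrier of 33.2 kcal/mol above the complex of the two partners, in electronic energy at ωB97M-V/def2-TZVP//B3LYP-D3(BJ)/def2-SVP in the gas phase. The free energy from the same start comes to a barrier of 36.0 kcal/mol above the complex of the two partners, in free energy (low modes after Grimme, 1 M) at ωB97M-V/def2-TZVP//B3LYP-D3(BJ)/def2-SVP in the gas phase.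

Last, where the step leads. The path has a 2.7 kcal/mol reaction energy between the minima at the two ends of the path, in electronic energy at ωB97M-V/def2-TZVP//B3LYP-D3(BJ)/def2-SVP in the gas phase. It also has a 9.4 kcal/mol reaction energy between the minima at the two ends of the path, in electronic energy at B3LYP-D3(BJ)/def2-SVP in the gas phase. The step has a -1.5 kcal/mol reaction energy between the separate, relaxed molecules of the two sides, in electronic energy at ωB97M-V/def2-TZVP//B3LYP-D3(BJ)/def2-SVP in the gas phase. The blind forecast of -6.0 kcal/mol for the reaction energy in electronic energy between the separate, relaxed molecules of the two sides at ωB97M-V/def2-TZVP//B3LYP-D3(BJ)/def2-SVP in the gas phase was 4.5 kcal/mol too low.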